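At the reactant end of the path, before any bond has started to change, there are two separate molecules, and the drawn reaction joins them into one: `C/[N+:1]([O-:3])=[CH:6]/C1CC1.NC(=O)[CH:9]=[CH2:7]>>C[N:1]1[O:3][CH2:7][C@H:9](C(N)=O)[C@@H:6]1C1CC1`. As drawn, from left to right, this step is a 1,3-dipolar cycloaddition of a nitrone to an alkene.

The nitrone contains an open chain of three atoms: C6, N1 and O3. N1 stands at the centre of this chain with a formal positive charge and is double-bonded to C6, while O3 is singly bonded to N1 and carries the formal negative charge. Beyond these atoms, N1 bears a methyl group, and C6 bears one hydrogen and a cyclopropyl group, so the carbon end of the nitrone has a cyclopropyl ring directly on it. The oxygen end bears nothing further.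

The alkene has two unlike ends. C7 is a methylene end, with two hydrogens and no other group. C9 bears one hydrogen and a primary amide group, whose carbonyl carbon is bonded directly to C9 and whose nitrogen carries two hydrogens.

Two bonds form, C6-C9 and O3-C7. The carbon end of the nitrone thus joins the amide-bearing carbon of the alkene, and the oxygen end joins the methylene end. C6-N1 drops to a single bond, and C9-C7 drops to a single bond. No bond breaks outright in the step as drawn, and the nitrogen-oxygen bond is drawn single on both sides.

The drawn product is a five-membered ring. Going round it, the atoms are N1, O3, C7, C9 and C6, with C6 closing back on N1. The formal charges are gone: N1 is neutral and keeps its methyl group, and O3 stands between N1 and C7. C6 now holds the cyclopropyl group, one hydrogen, N1 and C9. C9 holds the amide group, one hydrogen, C7 and C6. The cyclopropyl and amide groups therefore sit on neighbouring ring atoms, and C6 and C9 are both stereocentres with the configurations drawn. The path discussed here runs through the transition state of exo shape, with the amide carbonyl group s-trans to the reacting C9-C7 double bond.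

Energies are electronic, at B3LYP-D3(BJ)/def2-SVP in the gas phase, counted from the complex of the two partners; how far a bond has come means the share made of its change in Wiberg bond order between the path's two ends. 14.8 kcal/mol is the barrier, -16.6 kcal/mol the reaction energy. The saddle point in numbers: C6-C9 2.23 Å (bond order 0.36) and O3-C7 1.97 Å (bond order 0.45). 42%: so far, on the mean, the two forming bonds have come at the saddle point; over 415 steps of the class, computed alike, the median is 39%, and the middle eight tenths run from 30% to 42%: this step lies at the upper edge of that span, within a point of its end. Of these steps the half with a reaction energy of -20.9 kcal/mol or under has its saddle points at a median of 37%, the other half at 41%: in this class the bonds have come less far at the saddle points of the more downhill steps; this step is of the less downhill half. Beside two other classes computed alike, from the most downhill on, each with its median reaction energy and the median of how far the bonds have come at its saddle points: 118 steps of the kind a 1,3-dipolar cycloaddition of a nitrile oxide to an alkyne: -76.2 kcal/mol, 18%; this step's own class, 415 steps: -20.9 kcal/mol, 39%; 508 steps of the kind a [1,5]-sigmatropic hydrogen shift: -3.4 kcal/mol, 49%. Eight of ten or more of the steps of this step's class keep within 9 points of its median; allow for as much on a next step of the class; less far the more downhill that next step is.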